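`N#Cc1cccc(/[C:8](=[CH:2]/[CH:1]=[CH2:3])[CH:4]=[CH2:6])c1>>N#Cc1cccc([C:8]2=[CH:4][CH2:6][CH2:3][CH:1]=[CH:2]2)c1`

`COC/[C:8](=[CH:2]/[CH:1]=[CH2:3])[CH:4]=[CH2:6]>>COC[C:8]1=[CH:4][CH2:6][CH2:3][CH:1]=[CH:2]1`

Read from left to right, both reactions drawn here are of one class: each is a 6 pi electrocyclic ring closure.

One group is swapped between the two structures: the 3-cyanophenyl member carries a 3-cyanophenyl ring on C8, and the methoxymethyl member carries a methoxymethyl group on the same carbon. Everything else in the two drawings is identical. Each starting material is an open chain of six carbons, running C3, C1, C2, C8, C4, C6, with double bonds at C3-C1, C2-C8 and C4-C6. In both members the two chain ends are joined: C3-C6 forms, and that is the one new bond. Nothing breaks as drawn. Each of C3-C1, C2-C8 and C4-C6 drops to a single bond, and each of C1-C2 and C8-C4 rises to a double bond. The group sits on C8, an inner carbon of the chain. C8 is neither end of the new bond; it stands two bonds from C6 and three from C3, and its own two chain bonds are among those that change order. The cyano group and the ether oxygen stand further off, and neither takes part in the drawn change. Each product is a six-membered carbon ring with two neighbouring double bonds, a cyclohexadiene. In it C3 and C6 are methylene carbons, and the group stays on C8.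

Every barrier below is an electronic energy at B3LYP-D3(BJ)/def2-SVP; at 1.0 kcal/mol or less a gap counts as too close to call; the two barriers have the same kind of zero: the reactant at its lowest located minimum; the energies in both media rest on the geometries optimised in the gas phase.

For the 3-cyanophenyl member the barrier in the gas phase is 26.6 kcal/mol, for the methoxymethyl member it is 27.6 kcal/mol; with 1.0 kcal/mol between the two, the barriers are too close to call.

The barriers in a conductor-like polarizable continuum model of acetonitrile are 26.6 kcal/mol for the 3-cyanophenyl member and 27.7 kcal/mol for the methoxymethyl member: the two lie 1.1 kcal/mol apart, and the 3-cyanophenyl member has the lower barrier.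

The 3-cyanophenyl member's barrier moves by 0.0 kcal/mol from the gas phase to the conductor-like model of acetonitrile, the methoxymethyl member's by +0.1 kcal/mol; the methoxymethyl member's barrier less the 3-cyanophenyl member's makes a gap of +1.0 kcal/mol before the change and of +1.1 kcal/mol after, a move of 0.1 kcal/mol.

Among 108 counted pairs that 88 reactions of the class form, a gap moves by 0.2 kcal/mol in the median where a barrier moves by 0.2 kcal/mol (sizes alone), and by 0.5 kcal/mol or less in eight pairs of ten; where the gap is called in the gas phase, in 74 pairs, the order holds in the conductor-like model of acetonitrile in 67, turns in none and is too close to call in 7; this pair is among those counted.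

When a further pair of the class is taken up, the estimate of the gap in the conductor-like model of acetonitrile is the gap in the gas phase, to within 0.5 kcal/mol in eight cases of ten; the barriers themselves move no further in this class: 0.2 kcal/mol in the median against 0.2 kcal/mol; the 0.5 kcal/mol comes from the spread of the gaps' moves and says nothing of the error of the continuum model.

This pair's gap moves by 0.1 kcal/mol, within the allowance of 0.5 kcal/mol; and an order that cannot be called in the gas phase is called in the conductor-like model of acetonitrile: the lower barrier is the 3-cyanophenyl member's.

How often such an estimate holds was counted on some computed cases of the class; for further cases it may hold less often.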